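`CC(=O)[C:1](C)=[N+:5]=[N-:2].N#C[C:3]#[CH:7]`

The bonds that have to be made are C1-C3 and N2-C7, in the reaction `CC(=O)[C:1](C)=[N+:5]=[N-:2].N#C[C:3]#[CH:7]>>CC(=O)[C@@:1]1(C)[N:5]=[N:2][CH:7]=[C:3]1C#N`. As drawn, from left to right, this step is a 1,3-dipolar cycloaddition of a diazo compound to an alkyne. On the left stands `CC(=O)[C:1](C)=[N+:5]=[N-:2]`, a diazo compound. Its C1 carries a methyl group and an acetyl group and is doubly bonded to N5, which bears a formal positive charge; N5 is also doubly bonded to the terminal N2, which bears a formal negative charge. Beside it stands `N#C[C:3]#[CH:7]`, an alkyne with the triple bond C3-C7: C3 carries the cyano group and C7 carries one hydrogen. On the right stands `CC(=O)[C@@:1]1(C)[N:5]=[N:2][CH:7]=[C:3]1C#N`, a single neutral molecule with a ring of five atoms: C1, N5, N2, C7 and C3. The new bond C1-C3 joins the diazo carbon to the alkyne carbon that bears the cyano group, and the new bond N2-C7 joins the terminal nitrogen to the alkyne carbon that bears the hydrogen. No bond between labelled atoms is gone on the right. C1-N5 drops to a single bond. C3-C7, triple on the left, is a double bond on the right. N5 and N2 carry no formal charge in the product, where a double bond joins them. C1 holds four different groups there, methyl, acetyl, N5 and C3, and the drawing gives it one definite configuration. Each reaction energy is taken between the separate, relaxed molecules of the two sides; electronic energies in the gas phase are used throughout; both levels are run on one set of geometries, from B3LYP-D3(BJ)/def2-SVP. For this step the calculation gives a reaction energy of -45.4 kcal/mol at B3LYP-D3(BJ)/def2-SVP and of -40.3 kcal/mol at B3LYP-D3(BJ)/def2-TZVP; the shift is +5.1 kcal/mol. Among the 479 steps counted for this class, the shift has a median of +5.4 kcal/mol, eight of ten from +4.5 kcal/mol to +7.5 kcal/mol; this step, one of those counted, lies inside that span. On a further step of the class, its reaction energy at B3LYP-D3(BJ)/def2-SVP plus 5.4 kcal/mol stands for the one at B3LYP-D3(BJ)/def2-TZVP, usually to within 2.1 kcal/mol, as far as that span reaches from the median; it is the shift's spread that the margin measures: how near either level comes to the true value is another matter. On this step: -45.4 kcal/mol plus 5.4 kcal/mol gives -40.0 kcal/mol; at B3LYP-D3(BJ)/def2-TZVP the calculation gives -40.3 kcal/mol, 0.3 kcal/mol away, inside the margin.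

How often such an estimate holds was counted on some computed cases of the class; for further cases it may hold less often.

With the geometries unchanged, a better level, ωB97M-V/def2-TZVP, gives this step a reaction energy of -49.8 kcal/mol.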